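`[H]/N=[C:1](C)/[CH:6]=[CH:4]\[O:9]O`

Which bonds between C1, C4, C6 and O9 have to be made and broken in `[H]/N=[C:1](C)/[CH:6]=[CH:4]\[O:9]O>>[H]/N=[C:1](\C)[O:9]O.[CH:4]#[CH:6]`? The bonds that change in this step: a carbon-oxygen bond forms, a carbon-carbon bond breaks, a carbon-oxygen bond breaks and a carbon-carbon double bond becomes a triple bond; the members of its class, steps that start from one molecule, drawn from a public data set and recomputed here, share this pattern. The sorting looks at the changing bonds and at which of them share an atom, at nothing beyond in the molecule; the members hold up to 10 non-hydrogen atoms.

What is the reactant? It is one open-chain molecule with two double bonds, one between carbon and nitrogen and one between carbon and carbon, joined through the single bond C1-C6. C1 is the imine carbon: it carries the double bond to a nitrogen that holds one hydrogen, a methyl group, and C6. C6 and C4 share the carbon-carbon double bond, and each holds one hydrogen. C4 also bears O9, the inner oxygen of a hydroperoxy group whose outer oxygen ends in a hydrogen.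

Which atoms change partners? O9 is bound to C4 in the reactant and to C1 in the product: C1-O9 forms and C4-O9 breaks. C1-C6 breaks as well, and C4-C6 rises to a triple bond.

What do the reacting atoms make at the saddle point? There C1, C6, C4 and O9 form a ring of four atoms.

What comes out? Two molecules. C1 now bears O9 where it bore C6, which puts the hydroperoxy group on the imine carbon, and C4 and C6 make up acetylene.

B3LYP-D3(BJ)/def2-SVP, gas phase, for energies, geometries and harmonic frequencies alike; in this class one molecule passes through the saddle point, and both barriers count from the minimum at the reactant end of the path. No vibration is ever at rest; what all of them keep at absolute zero is the zero-point energy, and its change enters the barrier. This step's barrier is 96.8 kcal/mol in electronic energy and 92.8 kcal/mol with zero-point energy: a correction of -4.0 kcal/mol. -3.4 kcal/mol is the median correction over 78 of the class's steps, and -4.2 kcal/mol to -2.4 kcal/mol holds four in five of them; the step told here lies inside that range. With only the electronic barrier of a further step in hand: take off 3.4 kcal/mol, keep 1.0 kcal/mol as margin; at least four of five counted steps lay inside. On this step the rule predicts 93.4 kcal/mol, the calculation finds 92.8 kcal/mol, 0.6 kcal/mol away, inside the margin.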